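One bond has to form and two have to break in `Clc1cccc[c:6]1[C:4](=[O:7])[N-:9][Cl:8]>>Clc1cccc[c:6]1[N:9]=[C:4]=[O:7].[Cl-:8]`: C6-N9 forms, C6-C4 breaks and N9-Cl8 breaks. C4-N9 rises to a double bond as drawn. The step drawn here, read from left to right, is a Hofmann rearrangement of an N-haloamide anion to an isocyanate and a halide ion. The drawing gives the two ends and leaves two things open. How high is the saddle point between them, and what exactly is meant by "the barrier" of that saddle point? One saddle point can carry several correct numbers, and each of them has to be asked what kind of energy it is and where its count begins.

A number needs its convention before it can be read: barriers are counted from the reactant at its lowest located minimum; unless something else is named they are given in electronic energy, in a conductor-like polarizable continuum model of water, at ωB97M-V/def2-TZVP//B3LYP-D3(BJ)/ma-def2-SVP (with p functions on hydrogen); the geometries were optimised in that medium too. The calculation gives the step a barrier in electronic energy above the reactant at its lowest located minimum at ωB97M-V/def2-TZVP//B3LYP-D3(BJ)/ma-def2-SVP (with p functions on hydrogen) in a conductor-like polarizable continuum model of water that comes to 21.4 kcal/mol.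

That figure belongs to bare electronic energy. What has to be known next is what becomes of it once the vibrations enter. With the zero-point term taken in, the computed step has a barrier in electronic energy with zero-point energy above the reactant at its lowest located minimum at ωB97M-V/def2-TZVP//B3LYP-D3(BJ)/ma-def2-SVP (with p functions on hydrogen) in a conductor-like polarizable continuum model of water that comes to 19.8 kcal/mol. Enthalpy is the next kind to ask about, and for this saddle point the figure is a barrier in enthalpy above the reactant at its lowest located minimum at ωB97M-V/def2-TZVP//B3LYP-D3(BJ)/ma-def2-SVP (with p functions on hydrogen) in a conductor-like polarizable continuum model of water that comes to 20.0 kcal/mol.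

The free energy of activation is the difference in free energy between the transition state and the reactant, the quantity that enters a rate expression directly. For this step the calculation reports a barrier in free energy (harmonic, 1 atm) above the reactant at its lowest located minimum at ωB97M-V/def2-TZVP//B3LYP-D3(BJ)/ma-def2-SVP (with p functions on hydrogen) in a conductor-like polarizable continuum model of water that comes to 19.6 kcal/mol. Written as a shift, going from electronic energy to free energy (harmonic, 1 atm) at B3LYP-D3(BJ)/ma-def2-SVP (with p functions on hydrogen) in a conductor-like polarizable continuum model of water lowers the barrier, counted from the reactant at its lowest located minimum, by 1.8 kcal/mol.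

Two choices inside that free energy still need checking: the treatment of the low modes and the standard state. With the low modes treated after Grimme, the step shows a barrier in free energy (low modes after Grimme, 1 atm) above the reactant at its lowest located minimum at ωB97M-V/def2-TZVP//B3LYP-D3(BJ)/ma-def2-SVP (with p functions on hydrogen) in a conductor-like polarizable continuum model of water that comes to 19.6 kcal/mol. The harmonic route to the other standard state ends at a barrier in free energy (harmonic, 1 M) above the reactant at its lowest located minimum at ωB97M-V/def2-TZVP//B3LYP-D3(BJ)/ma-def2-SVP (with p functions on hydrogen) in a conductor-like polarizable continuum model of water that comes to 19.6 kcal/mol. With both choices made, the calculation arrives at a barrier in free energy (low modes after Grimme, 1 M) above the reactant at its lowest located minimum at ωB97M-V/def2-TZVP//B3LYP-D3(BJ)/ma-def2-SVP (with p functions on hydrogen) in a conductor-like polarizable continuum model of water that comes to 19.6 kcal/mol.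

A sceptic still has to ask where the count starts. So far the zero has been the reactant as such. The path has an end of its own, and the minimum there is a second starting point. Counted from that point, the step has a barrier in electronic energy above the minimum at the reactant end of the path at ωB97M-V/def2-TZVP//B3LYP-D3(BJ)/ma-def2-SVP (with p functions on hydrogen) in a conductor-like polarizable continuum model of water that comes to 21.4 kcal/mol.

Where does the step lead, once the isocyanate and the chloride ion stand at the far end? The step has a -46.9 kcal/mol reaction energy in electronic energy between the minima at the two ends of the path at B3LYP-D3(BJ)/ma-def2-SVP (with p functions on hydrogen) in a conductor-like polarizable continuum model of water. The path has a -39.0 kcal/mol reaction energy in electronic energy between the minima at the two ends of the path at ωB97M-V/def2-TZVP//B3LYP-D3(BJ)/ma-def2-SVP (with p functions on hydrogen) in a conductor-like polarizable continuum model of water.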